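`C=CC[N+:6](=[CH2:5])[O-:4].C[C:2](C)=[CH2:7]`

What has to change for the two molecules to become one? Two bonds are made: C5-C2 forms and O4-C7 forms. Nothing is drawn as broken outright. C5-N6 drops to a single bond, and C2-C7 drops to a single bond as well. The reactants are `C=CC[N+:6](=[CH2:5])[O-:4]`, which carries a formal positive charge on N6 and a formal negative charge on O4, and the alkene `C[C:2](C)=[CH2:7]`, whose C2 bears two methyl groups while C7 is a methylene end. The product `C=CC[N:6]1[CH2:5][C:2](C)(C)[CH2:7][O:4]1` holds a ring made of N6, C5, C2, C7 and O4, with the allyl group still on N6. At the saddle point the reacting atoms form a ring of five atoms.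

A sceptic asks at once what a barrier for this step is worth unless its conventions are named. Here they are: barriers are counted from the separated molecules; unless something else is named they are given in electronic energy, in the gas phase, at B3LYP-D3(BJ)/def2-SVP. The saddle point and the minima on both sides were optimised at that level alone; every other level enters as a single point on those structures.

What then is open? How does the barrier respond when the dispersion term is taken out of the level's name? What does another small basis set do, and what a triple-zeta one? And what of the two other functionals with their own basis sets?

The shifts come ahead of the totals. With the basis set kept, going from B3LYP-D3(BJ)/def2-SVP to B3LYP/def2-SVP//B3LYP-D3(BJ)/def2-SVP, in electronic energy in the gas phase, raises the barrier, counted from the separated molecules, by 8.7 kcal/mol. With the functional kept and the other small basis set put in, going from B3LYP-D3(BJ)/def2-SVP to B3LYP-D3(BJ)/6-31G(d)//B3LYP-D3(BJ)/def2-SVP, in electronic energy in the gas phase, moves the barrier, counted from the separated molecules, by 0.5 kcal/mol, which counts as about the same. With the triple-zeta basis set, going from B3LYP-D3(BJ)/def2-SVP to B3LYP-D3(BJ)/def2-TZVP//B3LYP-D3(BJ)/def2-SVP, in electronic energy in the gas phase, raises the barrier, counted from the separated molecules, by 4.9 kcal/mol. Next the name of the functional changes too: going from B3LYP-D3(BJ)/def2-SVP to M06-2X/def2-TZVP//B3LYP-D3(BJ)/def2-SVP, in electronic energy in the gas phase, raises the barrier, counted from the separated molecules, by 6.0 kcal/mol. For the remaining level, going from B3LYP-D3(BJ)/def2-SVP to ωB97X-D/6-311+G(d,p)//B3LYP-D3(BJ)/def2-SVP, in electronic energy in the gas phase, raises the barrier, counted from the separated molecules, by 4.7 kcal/mol.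

How high, then, does the saddle point stand in each case? Spelled out, with the saddle point and the minima on both sides kept as optimised at B3LYP-D3(BJ)/def2-SVP, the barrier in electronic energy above the separated molecules in the gas phase comes to 11.4 kcal/mol at B3LYP-D3(BJ)/def2-SVP, 20.1 kcal/mol at B3LYP/def2-SVP, 10.9 kcal/mol at B3LYP-D3(BJ)/6-31G(d), 16.3 kcal/mol at B3LYP-D3(BJ)/def2-TZVP, 17.4 kcal/mol at M06-2X/def2-TZVP and 16.1 kcal/mol at ωB97X-D/6-311+G(d,p).

And how much energy does closing the ring set free? At the geometry's own level the calculation gives a -27.9 kcal/mol reaction energy in electronic energy between the separate, relaxed molecules of the two sides at B3LYP-D3(BJ)/def2-SVP in the gas phase. The single point with the dispersion term left out has a -20.5 kcal/mol reaction energy in electronic energy between the separate, relaxed molecules of the two sides at B3LYP/def2-SVP//B3LYP-D3(BJ)/def2-SVP in the gas phase. The other small basis set yields a -30.0 kcal/mol reaction energy in electronic energy between the separate, relaxed molecules of the two sides at B3LYP-D3(BJ)/6-31G(d)//B3LYP-D3(BJ)/def2-SVP in the gas phase. The triple-zeta single point returns a -21.1 kcal/mol reaction energy in electronic energy between the separate, relaxed molecules of the two sides at B3LYP-D3(BJ)/def2-TZVP//B3LYP-D3(BJ)/def2-SVP in the gas phase. The two remaining levels bring a -31.0 kcal/mol reaction energy in electronic energy between the separate, relaxed molecules of the two sides at M06-2X/def2-TZVP//B3LYP-D3(BJ)/def2-SVP in the gas phase and a -30.8 kcal/mol reaction energy in electronic energy between the separate, relaxed molecules of the two sides at ωB97X-D/6-311+G(d,p)//B3LYP-D3(BJ)/def2-SVP in the gas phase.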